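`N/C(C[N:2]=[CH2:7])=N\O.[OH2:1]`

Let us put the two structures on the board and begin where the forecaster began. On seeing them, the forecaster thought of a four-centre addition of water across the double bond between carbon and nitrogen. The forecaster reasoned that the partners would be joined against their natural polarity. It reasoned that C7 would prefer to receive the oxygen, and that N2 would prefer to accept the proton. To the forecaster the oxygen of water had no electrophilic character, and the hydrogen would have to reach carbon in a hydride-like manner. The forecaster judged that the amidoxime group and the amino group would offer no help, and it reasoned that the saturated methylene linker would insulate them from the reacting pair. A square arrangement with poorly aligned bonds should already be costly, the forecaster argued, and the reversed polarity should add to that cost. The forecaster thought that the weak bond between nitrogen and oxygen in the product would add still further, and it expected a very high barrier. The forecaster assumed that the hydroxylamine product would be less stable than an ordinary hydration product. It concluded that the transition state should sit late, that the new bond to carbon should be close to made, and that the bond from nitrogen to oxygen should be shortened yet still stretched beyond a single bond.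

Now we go through what the drawing requires and what the calculation has for each item. We need names for the two molecules: partner A is `[OH2:1]`, which bears O1 and H1, and partner B is `[CH2:7]=[N:2]C/C(N)=N/O`, which bears N2 and C7. In the drawn reaction `N/C(C[N:2]=[CH2:7])=N\O.[OH2:1]>>N/C(C[N:2]([OH:1])[CH3:7])=N\O` we see that C7-H1 forms, N2-O1 forms and O1-H1 breaks, and the reacting atoms make a ring of four atoms at the transition state. On the course of the path, the path runs in one stage.

We start with geometry, and with the hydrogen. In the optimised saddle point we find C7-H1 at 1.27 Å at the transition state, which we can set beside C7-H1 at 1.10 Å at the product end of the path. For this distance, the blind forecast of 1.40 Å for C7-H1 at the transition state is 0.13 Å longer than the calculated value and counts as a hit. Next we look across the ring at the heavy atoms. There the structure has N2-O1 at 2.03 Å, against N2-O1 at 1.44 Å at the product end of the path. The blind forecast of 1.80 Å for N2-O1 at the transition state is 0.23 Å shorter than the calculated value. The bond inside partner A completes the ring: the calculation places O1-H1 at 1.43 Å, and we compare it with O1-H1 at 0.97 Å at the reactant end of the path.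

What moves at the top of the barrier? The saddle point carries a single imaginary frequency of 2010i cm-1. Within that mode, of the stretching of the three forming and breaking bonds in the imaginary mode, O1-H1 makes up 64%, and of the stretching of the three forming and breaking bonds in the imaginary mode, N2-O1 makes up 0%.

Lengths are one measure of progress, and bond orders are another. A word on definitions before we use them: bond orders are Wiberg bond orders in the IAO basis and charges are IAO charges, at B3LYP-D3(BJ)/def2-SVP. On that scale, C7-H1 has made 56% of its change in bond order at the transition state, and N2-O1 has made 51% of its change in bond order. For the bond in partner A, O1-H1 has made 65% of its change in bond order. Over the whole set, on average the three forming and breaking bonds stand at 57% of their change in bond order. That brings us to where the saddle point lies along the path: the blind forecast that the transition state would be late does not hold: this is a central transition state.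

Now the energy, and we fix the convention before any value goes on the board: energies are given in electronic energy at ωB97M-V/def2-TZVP//B3LYP-D3(BJ)/def2-SVP in the gas phase, unless something else is named, and a barrier is counted from the separated molecules. It helps to ask where the cost lies, partner by partner. At the level of the geometry, the 51.2 kcal/mol of electronic energy to distort partner A, the 18.8 kcal/mol of electronic energy to distort partner B and the electronic interaction energy of -3.1 kcal/mol between them add up to the barrier of 66.9 kcal/mol in electronic energy above the separated molecules at B3LYP-D3(BJ)/def2-SVP in the gas phase. Between the two partners, the electronic distortion energy of partner B at B3LYP-D3(BJ)/def2-SVP in the gas phase, 18.8 kcal/mol, is smaller than that of partner A, 51.2 kcal/mol. Finally we come to the quantity the whole discussion was heading for. The single-point energies on these geometries yield a barrier in electronic energy above the separated molecules at ωB97M-V/def2-TZVP//B3LYP-D3(BJ)/def2-SVP in the gas phase that comes to 78.0 kcal/mol. Against that value, the blind forecast of 58.0 kcal/mol for the barrier in electronic energy above the separated molecules at ωB97M-V/def2-TZVP//B3LYP-D3(BJ)/def2-SVP in the gas phase lies 20.0 kcal/mol under the calculated value.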